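`C[CH:5]=[C:2]=O.COC(=O)OC[CH:8]=[O:1]>>COC(=O)OC[C@@H:8]1[C@@H:5](C)[C:2](=O)[O:1]1`

`O=[C:2]=[CH:5]F.COC(=O)OC[CH:8]=[O:1]>>COC(=O)OC[C@H:8]1[C@H:5](F)[C:2](=O)[O:1]1`

As drawn, from left to right, either reaction is a [2+2] cycloaddition of a ketene with a carbonyl compound to a beta-lactone.

Same in the methyl member and the fluoro member: the aldehyde partner, a two-carbon aldehyde with C8 as its carbonyl carbon and O1 as its carbonyl oxygen. The carbon next to C8 is a methylene, and it carries the oxygen of a methyl carbonate group, which stays untouched throughout. Same too is the ketene core: C2 is the central carbon, double-bonded to C5 on one side and to its own oxygen on the other. Two bonds form in each reaction, C5-C8 and C2-O1. C5-C2 drops to a single bond, and so does C8-O1. The one group that changes sits on C5, an atom that gains a bond: the methyl member has a methyl group there, the fluoro member a fluorine atom. Each product is a four-membered ring of O1, C2, C5 and C8. C2 keeps its outer oxygen as the lactone carbonyl, C5 holds the varied group and one hydrogen, and C8 holds the methylene with the carbonate and one hydrogen. C5 and C8 are drawn as stereocentres in both products.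

The zero of both barriers is the separated molecules; no lower barrier is named where the two lie within 1.0 kcal/mol; electronic energy and the gas phase apply to every barrier here; the energies at both levels rest on the geometries optimised at B3LYP-D3(BJ)/def2-SVP.

For the methyl member the barrier at B3LYP/def2-SVP is 23.6 kcal/mol, for the fluoro member it is 12.3 kcal/mol; the fluoro member's is the lower by 11.3 kcal/mol.

At B3LYP-D3(BJ)/def2-SVP one finds a barrier of 17.8 kcal/mol for the methyl member and of 7.6 kcal/mol for the fluoro member: the two lie 10.2 kcal/mol apart, and the fluoro member has the lower barrier.

The barriers move by -5.8 kcal/mol for the methyl member and by -4.7 kcal/mol for the fluoro member between B3LYP/def2-SVP and B3LYP-D3(BJ)/def2-SVP; the gap, the fluoro member's barrier less the methyl member's, goes from -11.3 kcal/mol to -10.2 kcal/mol: a move of 1.1 kcal/mol.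

Over 461 counted pairs, made of 357 reactions of this class, a barrier's move has a median size of 5.6 kcal/mol, a gap's move one of 0.7 kcal/mol, and eight of ten gaps move by no more than 1.4 kcal/mol; 356 of the pairs have a gap that is called at B3LYP/def2-SVP: at B3LYP-D3(BJ)/def2-SVP the order is kept in 318 of these, turned round in 1 and too close to call in 37; the count takes in this pair too.

As for a further pair of this class, carry the gap over from B3LYP/def2-SVP to B3LYP-D3(BJ)/def2-SVP unchanged and allow 1.4 kcal/mol, which covers eight cases of ten; the barriers themselves move at least twice as far: 5.6 kcal/mol in the median against 0.7 kcal/mol; none of these numbers says how accurate either level is.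

The gap of this pair moves by 1.1 kcal/mol, which lies within the 1.4 kcal/mol that covers eight cases of ten; the fluoro member has the lower barrier at B3LYP/def2-SVP and at B3LYP-D3(BJ)/def2-SVP alike: the order holds.

How often such an estimate holds was counted on some computed cases of the class; for further cases it may hold less often.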